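Question: for the rearrangement `COc1ccccc1[C@H:9]([C:1]#[CH:5])[O:4][CH:6]=[CH2:8]>>COc1ccccc1[CH:9]=[C:1]=[CH:5][CH2:8][CH:6]=[O:4]`, how does the barrier differ among the levels of theory applied to one set of optimised structures?

Answer. Start with what the drawn reactant `[CH:5]#[C:1][C@H:9]([O:4][CH:6]=[CH2:8])c1ccccc1OC` shows. C9 is a carbon bearing one hydrogen and three groups: a benzene ring with a methoxy group next to the point of attachment, the ethynyl group made of C1 and the terminal C5, and the ether oxygen O4. O4 in turn carries a vinyl group, C6 with the terminal methylene C8. Counting along the chain from C5 through C1, C9, O4 and C6 to C8 gives six atoms, with an unsaturated end on either side of the carbon-oxygen bond in the middle.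

The product `COc1ccccc1[CH:9]=[C:1]=[CH:5][CH2:8][CH:6]=[O:4]` tells which bonds must change. C8-C5 forms, joining the two termini. O4-C9 breaks. C6-O4 rises to a double bond, which gives the aldehyde. C9-C1 rises to a double bond, and C1-C5 is a double bond in the product where the reactant has a triple bond, which makes C9, C1 and C5 an allene. C8-C6 drops to a single bond. At the saddle point the reacting atoms form a ring of six atoms. The aryl group stays on C9 throughout and ends on one terminus of the allene.

The saddle point and the minima on both sides were optimised at B3LYP-D3(BJ)/def2-SVP in the gas phase; every other level is a single point on those structures. As a convention, unless something else is named, an energy here is an electronic energy at B3LYP-D3(BJ)/def2-SVP in the gas phase, and a barrier is counted from the reactant at its lowest located minimum.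

What does each of the other levels do to the barrier, and by how much? The levels are taken by name, beginning with the other one built on the same basis set and dispersion term. In the calculation, going from B3LYP-D3(BJ)/def2-SVP to PBE0-D3(BJ)/def2-SVP//B3LYP-D3(BJ)/def2-SVP, in electronic energy in the gas phase, raises the barrier, counted from the reactant at its lowest located minimum, by 3.0 kcal/mol. For the next level, going from B3LYP-D3(BJ)/def2-SVP to ωB97X-D/def2-SVP//B3LYP-D3(BJ)/def2-SVP, in electronic energy in the gas phase, raises the barrier, counted from the reactant at its lowest located minimum, by 8.0 kcal/mol. The remaining level differs in basis set as well, and here going from B3LYP-D3(BJ)/def2-SVP to M06-2X/def2-TZVP//B3LYP-D3(BJ)/def2-SVP, in electronic energy in the gas phase, raises the barrier, counted from the reactant at its lowest located minimum, by 7.4 kcal/mol.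

How high, then, are the barriers themselves? The geometry's own level yields a barrier of 24.3 kcal/mol in electronic energy above the reactant at its lowest located minimum at B3LYP-D3(BJ)/def2-SVP in the gas phase. The single points give a barrier of 27.3 kcal/mol in electronic energy above the reactant at its lowest located minimum at PBE0-D3(BJ)/def2-SVP//B3LYP-D3(BJ)/def2-SVP in the gas phase. Next comes a barrier of 32.4 kcal/mol in electronic energy above the reactant at its lowest located minimum at ωB97X-D/def2-SVP//B3LYP-D3(BJ)/def2-SVP in the gas phase. The list of barriers closes with a barrier of 31.7 kcal/mol in electronic energy above the reactant at its lowest located minimum at M06-2X/def2-TZVP//B3LYP-D3(BJ)/def2-SVP in the gas phase.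

What is the energy of the reaction at each level? The computed value is a -28.1 kcal/mol reaction energy in electronic energy between the separate, relaxed molecules of the two sides at B3LYP-D3(BJ)/def2-SVP in the gas phase. The second level has a -29.2 kcal/mol reaction energy in electronic energy between the separate, relaxed molecules of the two sides at PBE0-D3(BJ)/def2-SVP//B3LYP-D3(BJ)/def2-SVP in the gas phase. The third has a -27.0 kcal/mol reaction energy in electronic energy between the separate, relaxed molecules of the two sides at ωB97X-D/def2-SVP//B3LYP-D3(BJ)/def2-SVP in the gas phase. The fourth has a -22.4 kcal/mol reaction energy in electronic energy between the separate, relaxed molecules of the two sides at M06-2X/def2-TZVP//B3LYP-D3(BJ)/def2-SVP in the gas phase.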